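`N#CC[N:1]=[N+:7]=[N-:2].C/[CH:8]=[CH:6]/C#N>>C[C@@H:8]1[N:1](CC#N)[N:7]=[N:2][C@H:6]1C#N`

`N#CC[N:1]=[N+:7]=[N-:2].C/[CH:8]=[CH:6]/C>>C[C@H:8]1[N:1](CC#N)[N:7]=[N:2][C@@H:6]1C`

The two reactions shown share their class: either one, taken from left to right as drawn, is a 1,3-dipolar cycloaddition of an azide to an alkene.

The single change between the two structures lies at C6: the cyano member carries a cyano group on this atom, the methyl member a methyl group. On the left-hand side of each reaction stand two molecules. One is the same azide in both members, a chain of N1, N7 and N2 with a cyanomethyl group on N1, a formal positive charge on N7 and a formal negative charge on N2. The other is a trans alkene with the double bond C8-C6 and a methyl group on C8. On the right-hand side stands one molecule, built on a ring of five atoms, in the sequence N1, N7, N2, C6, C8. The right-hand side has two bonds that the left-hand side lacks, N1-C8 and N2-C6, and these close the ring. N1-N7 drops to a single bond, C8-C6 drops to a single bond, and the formal charges on N7 and N2 are gone. On the left-hand side the changed group stands directly on the alkene carbon C6, an atom whose bonds change. On the right-hand side it stands on the ring carbon C6, again directly on such an atom, which is now bonded to N2 and C8.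

The reaction energies compared come from the single level B3LYP-D3(BJ)/def2-SVP, for the gas phase; which member has the lower, that is the more negative, reaction energy is said only for differences above 1.0 kcal/mol; the four numbers rest on the structures optimised at B3LYP-D3(BJ)/def2-SVP, on which the harmonic frequencies are computed at the same level; either member's reaction energy is a difference between the separate, relaxed molecules of the two sides: right-hand side less left-hand side; the conditions behind a free energy are an ideal gas at 1 atm for each molecule, and 298.15 K; both reactions join two molecules into one; the entropy lost with the free motion of two molecules enters only the free energy, with a plus sign. In electronic energy the reaction energy of the cyano member is -23.4 kcal/mol and that of the methyl member -32.5 kcal/mol; the two differ by 9.1 kcal/mol, with the methyl member the lower. The cyano member has a reaction energy of -5.9 kcal/mol in free energy, the methyl member one of -15.0 kcal/mol, so that the methyl member lies 9.1 kcal/mol lower. Run the methyl member's reaction forwards and the cyano member's backwards, on paper: the energy of that exchange is the methyl member's reaction energy less the cyano member's. On going from electronic energy to free energy the reaction energy of the cyano member shifts by +17.5 kcal/mol, the one of the methyl member by +17.5 kcal/mol: the difference stays at -9.1 kcal/mol, the same to the tenth. In this class, where 490 pairs of 505 reactions are counted, by size, reaction energies shift by 17.6 kcal/mol in the median and differences change by 0.4 kcal/mol; eight in ten differences change by no more than 0.7 kcal/mol; of 350 pairs with a lower member in electronic energy, that member is still the lower in free energy in 320, the other one in 1, and the call is too close in 29; this pair is part of that count. If the pair is a new one of this class, the difference in free energy can be put equal to the one in electronic energy, a rule that is off by 0.7 kcal/mol or less eight times out of ten; the lower member stays the lower in 320 of 350 pairs that can be ranked; one reaction energy alone shifts by 17.6 kcal/mol in the median, at least double the 0.4 kcal/mol of a difference; whether the harmonic treatment is right in itself, these counts do not say. In this pair the difference is the same to the tenth at both settings, within the rule's 0.7 kcal/mol; and the methyl member keeps the lower reaction energy from electronic energy to free energy.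

How often such an estimate holds was counted on some computed cases of the class; for further cases it may hold less often.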